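`O=c1o[cH:8][c:7](C(F)(F)F)[cH:2][cH:1]1.c1coc([C:5]#[CH:4])n1>>O=C1O[C@@H:8]2[C:7](C(F)(F)F)=[CH:2][C@H:1]1[CH:4]=[C:5]2c1ncco1`

`O=c1o[cH:8][c:7](C(F)(F)F)[cH:2][cH:1]1.[CH:4]#[CH:5]>>O=C1O[C@@H:8]2[C:7](C(F)(F)F)=[CH:2][C@H:1]1[CH:4]=[CH:5]2`

As drawn, from left to right, either reaction is a Diels-Alder reaction of a 2-pyrone with an alkyne.

The oxazol-2-yl member and the hydrogen member share one ring partner, a pyrone: a six-membered unsaturated lactone whose ring runs from the carbonyl carbon through the ring oxygen to C8, then on through C7, C2 and C1, and back to the carbonyl carbon. As drawn, its diene has double bonds at C1-C2 and C7-C8, with C1 and C8 as its ends. C7 bears the trifluoromethyl group. The second partner in each reaction is an alkyne with the triple bond C4-C5, and C4 carries a hydrogen atom. Two bonds form, C1-C4 and C8-C5, and no bond breaks. C1-C2 and C7-C8 each drop to a single bond, C2-C7 rises to a double bond, and the triple bond C4-C5 becomes a double bond. The one group that is changed stands on C5, an atom that gains a bond. In the oxazol-2-yl member, C5 carries a five-membered oxazole ring, joined through the carbon between its oxygen and nitrogen atoms; in the hydrogen member, C5 carries a hydrogen atom. Each product is a bicyclic lactone with C1 and C8 as bridgeheads, linked by three bridges of two atoms each: the carbonyl carbon with the ring oxygen, C2 with C7, and C4 with C5.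

One set of geometries, from B3LYP-D3(BJ)/def2-SVP, serves both levels; the zero of both barriers is the separated molecules; all barriers here are electronic energies in the gas phase; no lower barrier is named where the two lie within 1.0 kcal/mol. At B3LYP-D3(BJ)/def2-SVP the barrier is 13.9 kcal/mol for the oxazol-2-yl member and 18.4 kcal/mol for the hydrogen member; between the two lies a gap of 4.5 kcal/mol, the oxazol-2-yl member being the lower. At ωB97M-V/def2-TZVP one finds a barrier of 18.9 kcal/mol for the oxazol-2-yl member and of 22.6 kcal/mol for the hydrogen member, a gap of 3.7 kcal/mol with the oxazol-2-yl member as the lower. The oxazol-2-yl member's barrier moves by +5.0 kcal/mol from B3LYP-D3(BJ)/def2-SVP to ωB97M-V/def2-TZVP, the hydrogen member's by +4.2 kcal/mol: the gap (the hydrogen member's barrier less the oxazol-2-yl member's) goes from +4.5 kcal/mol to +3.7 kcal/mol and so moves by 0.8 kcal/mol. For the 533 pairs counted in this class, which 315 reactions make up, by size, the median move is 4.6 kcal/mol for a barrier and 0.6 kcal/mol for a gap, and eight gaps of ten move by 1.4 kcal/mol or less; among the 344 pairs with a called gap at B3LYP-D3(BJ)/def2-SVP the order is the same at ωB97M-V/def2-TZVP for 251, the other way round for 14 and too close to call for 79; the count holds this pair too. With a further pair of the class in view, what the gap is at B3LYP-D3(BJ)/def2-SVP serves as the estimate at ωB97M-V/def2-TZVP, and 1.4 kcal/mol is what eight of ten keep within; the barriers themselves move at least twice as far: 4.6 kcal/mol in the median against 0.6 kcal/mol; these numbers are on the change of level alone, not on how true either level is. Worked on this pair: a move of 0.8 kcal/mol, within the 1.4 kcal/mol that eight of ten keep; the order of the two holds, with the oxazol-2-yl member the lower at B3LYP-D3(BJ)/def2-SVP as at ωB97M-V/def2-TZVP.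

How often such an estimate holds was counted on some computed cases of the class; for further cases it may hold less often.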